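`FC(F)(F)C(F)(F)[CH:3]=[CH2:5].N#Cc1cccc([C:4](=[O:10])[O:9][OH:2])c1>>FC(F)(F)C(F)(F)[C@H:3]1[CH2:5][O:2]1.N#Cc1cccc([C:4]([OH:10])=[O:9])c1`

`CC(=O)O[CH:3]=[CH2:5].N#Cc1cccc([C:4](=[O:10])[O:9][OH:2])c1>>CC(=O)O[C@H:3]1[CH2:5][O:2]1.N#Cc1cccc([C:4]([OH:10])=[O:9])c1`

The pair shown is made of two reactions of a single class: from left to right as drawn, an epoxidation of an alkene by a peracid (the Prilezhaev reaction) each time.

Same in both the pentafluoroethyl member and the acetoxy member is the oxidant: on the left-hand side stands a peracid, a benzene ring with a cyano group and, meta to it, the peroxy acid group, and on the right-hand side stands the carboxylic acid on that ring. Beside the peracid on the left, each member has a terminal alkene, with C3 bearing the varied group and C5 a methylene end. On the right, each member has an epoxide in the alkene's place, a three-membered ring of two carbons and one oxygen. The ring oxygen is O2, which on the left is the peracid oxygen bonded to O9 and H2. The bonds C5-O2, C3-O2 and H2-O10 form. The bonds O2-H2 and O2-O9 break. C5-C3 drops to a single bond, C4-O10 drops to a single bond, and O9-C4 rises to a double bond. The one group that is changed is the substituent on C3: a pentafluoroethyl group, joined through carbon, in the pentafluoroethyl member, and an acetoxy group, joined through its ester oxygen, in the acetoxy member. On the left-hand side that group stands on C3, an alkene carbon whose bonds change; on the right-hand side it stands on the same atom, now a ring carbon of the epoxide, next to O2 and C5.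

The same structures, those optimised in the gas phase, are used in both media; which member has the lower, that is the more negative, reaction energy is said only for differences above 1.0 kcal/mol; for both members the reaction energy is taken between the separate, relaxed molecules of the two sides, right-hand side less left-hand side; only the medium changes; the reaction energies stay electronic and at B3LYP-D3(BJ)/def2-SVP.

The pentafluoroethyl member's reaction energy in the gas phase amounts to -48.0 kcal/mol, the acetoxy member's to -49.4 kcal/mol; the difference comes to 1.4 kcal/mol, and the lower value belongs to the acetoxy member.

Taken in a conductor-like polarizable continuum model of acetonitrile, the reaction energy is -50.5 kcal/mol in the pentafluoroethyl member's case and -52.4 kcal/mol in the acetoxy member's; the acetoxy member's reaction energy is the lower of the two, by 1.9 kcal/mol.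

The difference, the acetoxy member's reaction energy less the pentafluoroethyl member's, is what a formal exchange would cost or give: the acetoxy member's reaction forwards together with the pentafluoroethyl member's backwards.

From the gas phase to the conductor-like model of acetonitrile, -2.5 kcal/mol is the shift of the pentafluoroethyl member's reaction energy and -3.0 kcal/mol that of the acetoxy member's: the difference goes from -1.4 kcal/mol to -1.9 kcal/mol, a change of 0.5 kcal/mol.

Within the class (570 counted pairs from 412 reactions), a reaction energy shifts by 2.7 kcal/mol in the median, a difference by 0.3 kcal/mol (sizes only); eight in ten differences change by 0.8 kcal/mol at most; a lower member can be named in the gas phase in 314 pairs: in the conductor-like model of acetonitrile the same member is lower in 288, the other in none, and the call is too close in 26; this pair is part of that count.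

Looking ahead to the next pair of this class, no correction is applied: the difference in the gas phase is taken over in the conductor-like model of acetonitrile, and eight times out of ten that misses by 0.8 kcal/mol or less; of the 314 ranked pairs the ranking survives in 288; for a single reaction energy the median shift is 2.7 kcal/mol, two times the difference's 0.3 kcal/mol or more; the counts compare one setting with the other and give no verdict on the continuum model.

This pair's own difference changes by 0.5 kcal/mol between the two settings, within the rule's 0.8 kcal/mol; the ranking is the same both times: the acetoxy member lies lower in the gas phase and in the conductor-like model of acetonitrile.

How often such an estimate holds was counted on some computed cases of the class; for further cases it may hold less often.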